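`C1CCC([C:6]([CH:2]=[C:8]=[O:9])=[O:4])C1.C[C:7]#[CH:3]>>C[c:7]1[c:8](=[O:9])[cH:2][c:6](C2CCCC2)[o:4][cH:3]1`

`FC(F)(F)[C:6]([CH:2]=[C:8]=[O:9])=[O:4].C[C:7]#[CH:3]>>C[c:7]1[c:8](=[O:9])[cH:2][c:6](C(F)(F)F)[o:4][cH:3]1`

The two reactions drawn here belong to one class: read from left to right, each is a [4+2] cycloaddition of an alpha-oxoketene with an alkyne to a 4H-pyran-4-one.

The one change between the two structures is the group on C6: a five-membered carbocycle in the cyclopentyl member, three fluorines on one carbon in the trifluoromethyl member. In each alpha-oxoketene, C6 is the ketone carbon, double-bonded to O4. It is joined to C2, which bears one hydrogen and is double-bonded to C8, and C8 is double-bonded to O9. The partner in both reactions is propyne: C3 is the terminal alkyne carbon with its hydrogen, and C7 carries the methyl group.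

Two bonds form, O4-C3 and C8-C7, and no bond breaks as drawn. In the same step, O4-C6 drops to a single bond, C6-C2 rises to a double bond and C2-C8 drops to a single bond. C3-C7, a triple bond in propyne, is a double bond in the product.

The varied group stands on C6, which forms neither new bond. C6 is next to O4, one end of the new O4-C3 bond.

Each product is a six-membered ring holding one ring oxygen. Its ring runs O4, C3, C7, C8, C2, C6, with O9 as the carbonyl oxygen on C8, the methyl group on C7 and the varied group on C6.

Both kinds of energy are computed on one set of geometries, optimised at B3LYP-D3(BJ)/def2-SVP, with the harmonic frequencies from there; every barrier below is computed at B3LYP-D3(BJ)/def2-SVP in the gas phase; a gap is called only where it is larger than 1.0 kcal/mol; the zero of both barriers is the separated molecules; the free energies are for 298.15 K, each molecule taken as an ideal gas at 1 atm; two freely moving molecules have become one body at the saddle point, which trades translation and rotation for vibration, and the free energy counts this trade where the electronic energy does not.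

In electronic energy the barrier is 18.1 kcal/mol for the cyclopentyl member and 14.6 kcal/mol for the trifluoromethyl member; between the two lies a gap of 3.5 kcal/mol, the trifluoromethyl member being the lower.

In free energy the calculation gives 30.5 kcal/mol for the cyclopentyl member and 27.5 kcal/mol for the trifluoromethyl member; the trifluoromethyl member's is the lower by 3.0 kcal/mol.

The change from electronic energy to free energy moves the cyclopentyl member's barrier by +12.4 kcal/mol and the trifluoromethyl member's by +12.9 kcal/mol; the trifluoromethyl member's barrier less the cyclopentyl member's makes a gap of -3.5 kcal/mol before the change and of -3.0 kcal/mol after, a move of 0.5 kcal/mol.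

Across 299 counted pairs of 216 reactions in this class, the same change of the kind of energy moves a barrier by 12.7 kcal/mol in the median and a pair's gap by 0.5 kcal/mol, sizes without sign; eight of ten gaps move by 0.8 kcal/mol or less; where the gap is called in electronic energy, in 196 pairs, the order holds in free energy in 170, turns in none and is too close to call in 26; the count takes in this pair too.

Turning to a further pair of the class, the gap in free energy is estimated as the gap in electronic energy, plus or minus 0.8 kcal/mol in eight cases of ten; a single barrier is another matter: its median move, 12.7 kcal/mol, is at least twice the gap's, 0.5 kcal/mol; these numbers leave aside how near the harmonic treatment comes to the truth.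

Worked on this pair: a move of 0.5 kcal/mol, within the allowance of 0.8 kcal/mol; the trifluoromethyl member has the lower barrier in electronic energy and in free energy alike: the order holds.

How often such an estimate holds was counted on some computed cases of the class; for further cases it may hold less often.

Outside that comparison, on the same geometries, the more reliable ωB97M-V/def2-TZVP gives electronic barriers of 25.8 kcal/mol for the cyclopentyl member and 22.8 kcal/mol for the trifluoromethyl member.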